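Trimethylsiloxy member: `C[Si](C)(C)O[C-:7]([CH:6]=[CH2:1])[N+:5]#[C:3]C>>C[Si](C)(C)O[C:7]1=[CH:6][CH2:1][C:3](C)=[N:5]1`
Methoxy member: `CO[C-:7]([CH:6]=[CH2:1])[N+:5]#[C:3]C>>CO[C:7]1=[CH:6][CH2:1][C:3](C)=[N:5]1`

The two reactions shown share their class: either one, taken from left to right as drawn, is a 1,5-electrocyclisation of a C-vinyl nitrile ylide.

One group differs between the two: the trimethylsiloxy member carries a trimethylsiloxy group on C7, the methoxy member a methoxy group. Left-hand side of each: an open chain. C7 bears the formal negative charge and is bonded to N5, which bears the formal positive charge and has a triple bond to C3; C3 carries a methyl group. C7 also holds the vinyl unit, with C6 double-bonded to the terminal methylene carbon C1. Right-hand side of each: a neutral five-membered ring. Its atoms are C7, C6, C1, C3 and N5. For both members the new bond is C3-C1, and it closes that ring. C7-C6 rises to a double bond, and C6-C1 drops to a single bond. The carbon-nitrogen triple bond appears as a double bond on the right-hand side. No bond is lost outright: every atom keeps its neighbours. The changed group sits on C7 on both sides, bound through its oxygen, so it stands directly on an atom whose bonds change. On the left-hand side that atom is the negatively charged carbon; on the right-hand side it is the ring carbon between N5 and C6.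

Gas phase and electronic energy are common to the four reaction energies; the same structures, those optimised at B3LYP-D3(BJ)/def2-SVP, are used at both levels; one definition serves both members: right-hand side less left-hand side, taken between the reactant and the product, each at its lowest located minimum; reaction energies are ranked with their signs, the more negative being the lower, and not ranked at 1.0 kcal/mol or less apart. At B3LYP/def2-SVP, -46.8 kcal/mol is computed as the reaction energy of the trimethylsiloxy member, -44.9 kcal/mol as that of the methoxy member, so that the trimethylsiloxy member lies 1.9 kcal/mol lower. The trimethylsiloxy member has a reaction energy of -46.6 kcal/mol at B3LYP-D3(BJ)/def2-SVP, the methoxy member one of -45.8 kcal/mol, 0.8 kcal/mol from each other: no lower member is named. The difference, the methoxy member's reaction energy less the trimethylsiloxy member's, is itself a reaction energy: that of a formal exchange, the methoxy member's reaction run forwards and the trimethylsiloxy member's run backwards. Putting B3LYP-D3(BJ)/def2-SVP in place of B3LYP/def2-SVP shifts the trimethylsiloxy member's reaction energy by +0.2 kcal/mol and the methoxy member's by -0.9 kcal/mol; the difference was +1.9 kcal/mol and becomes +0.8 kcal/mol: a change of 1.1 kcal/mol. Within the class (112 counted pairs from 98 reactions), the median sizes are 0.9 kcal/mol for the shift of a reaction energy and 0.5 kcal/mol for the change of a difference; in eight pairs out of ten the change stays at 1.0 kcal/mol or less; a lower member can be named at B3LYP/def2-SVP in 85 pairs: at B3LYP-D3(BJ)/def2-SVP the same member is lower in 77, the other in none, and the call is too close in 8; this pair is part of that count. If a further pair from the class is to be judged, take the difference at B3LYP-D3(BJ)/def2-SVP to be its value at B3LYP/def2-SVP: within 1.0 kcal/mol of that value eight times out of ten; the lower member stays the lower in 77 of 85 pairs that can be ranked; for a single reaction energy the median shift is 0.9 kcal/mol, above the difference's 0.5 kcal/mol yet under two times that; what is measured is the change of level, not the error of either level. This pair: a change of 1.1 kcal/mol in the difference, outside the 1.0 kcal/mol that covers eight pairs in ten; and a ranking is possible at B3LYP/def2-SVP (the trimethylsiloxy member lower) but not at B3LYP-D3(BJ)/def2-SVP.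

How often such an estimate holds was counted on some computed cases of the class; for further cases it may hold less often.

B3LYP-D3(BJ)/def2-SVP puts the reaction energies too high: on the same geometries ωB97M-V/def2-TZVP gives -54.5 kcal/mol for the trimethylsiloxy member and -54.4 kcal/mol for the methoxy member.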